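`C/[C:8](=[CH:6]/[C:2](C(F)(F)F)=[O:4])[O:7][C:9](=O)c1ccc(Br)cc1`

On the left-hand structure, C2 carries the trifluoromethyl group and the ketone oxygen O4. C8 carries a methyl group and the ester oxygen O7, and C6, with its one hydrogen, is double-bonded to C8 and singly bonded to C2. O7 is bonded to C9, the carbonyl carbon of a bromobenzoyl group. The reaction as drawn is `C/[C:8](=[CH:6]/[C:2](C(F)(F)F)=[O:4])[O:7][C:9](=O)c1ccc(Br)cc1>>C[C:8](/[CH:6]=[C:2](/C(F)(F)F)[O:4][C:9](=O)c1ccc(Br)cc1)=[O:7]`.

The step drawn here, read from left to right, is a 1,5-shift of an acyl group between the two oxygens of an enol ester of a 1,3-dicarbonyl compound.

O4-C9 forms and O7-C9 breaks in the same step. Along the chain, C2-C6 rises to a double bond, C8-O7 rises to a double bond, O4-C2 drops to a single bond and C6-C8 drops to a single bond. On the right-hand structure the trifluoromethyl group is still on C2 and the methyl group is still on C8, while the bromobenzoyl group now hangs on O4.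

The forecaster pictured a cyclic movement of the acyl group across the chain, with the electrons of the double bond and the carbonyl relocating at the same time. No intermediate should appear, and the path was expected to run in one stage through a single transition state. Attack by O4 at the acyl carbon C9 should build a tetrahedral-like arrangement before O7 lets go, so O4-C9 was expected to change ahead of O7-C9. The transition state was expected to sit near the middle of the path. The forecaster reasoned that the barrier would have to pay for distortion at the acyl carbon and for lost conjugation along the chain.

Now for the calculation. What follows is electronic energy at B3LYP-D3(BJ)/def2-SVP in the gas phase wherever nothing else is named, with each barrier counted from the minimum at the reactant end of the path. The bond orders are of Wiberg's kind, in the IAO basis.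

The bonds to watch on this path are the two at C9, O4-C9 and O7-C9. At 1% of the stretch of the path in which the bonds change the electronic energy at B3LYP-D3(BJ)/def2-SVP in the gas phase is 4.1 kcal/mol above the minimum at the reactant end of the path, with O4-C9 at 2.38 Å (bond order 0.05), O7-C9 at 1.42 Å (0.90).

Where does the transition state lie? The transition state comes at 52% of the stretch of the path in which the bonds change. The blind forecast that the transition state would be central holds: judged by how far the bond changes have come, the transition state is central.

At C9 in the transition state, at 52% of the stretch of the path in which the bonds change the electronic energy at B3LYP-D3(BJ)/def2-SVP in the gas phase is 16.0 kcal/mol above the minimum at the reactant end of the path, with O4-C9 at 1.79 Å (bond order 0.43), O7-C9 at 1.79 Å (0.44).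

At 52% of that stretch the path is not yet at its end: the energy there lies 15.7 kcal/mol above the minimum at the product end of the path. The calculation gives a reaction energy in electronic energy between the minima at the two ends of the path at B3LYP-D3(BJ)/def2-SVP in the gas phase that comes to 0.3 kcal/mol.

How high is the barrier? The step has a barrier in electronic energy above the minimum at the reactant end of the path at B3LYP-D3(BJ)/def2-SVP in the gas phase that comes to 16.0 kcal/mol. Beside it stands a barrier in electronic energy above the minimum at the reactant end of the path at ωB97M-V/def2-TZVP//B3LYP-D3(BJ)/def2-SVP in the gas phase that comes to 18.0 kcal/mol. As for the height, the blind forecast of 28.0 kcal/mol for the barrier in electronic energy above the minimum at the reactant end of the path at B3LYP-D3(BJ)/def2-SVP in the gas phase was 12.0 kcal/mol too high.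

Do the two bonds at C9 change together or one after the other? O4-C9 reaches half of its change at 55% of the stretch of the path in which the bonds change, and O7-C9 reaches half of its change at 50% of that stretch. The blind forecast that O4-C9 would change before O7-C9 along the path stays open: the calculation does not settle it.

On the shape of the path, the forecast that the path would run in one stage holds: the path runs in one stage.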